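To make and break, by atom label, in `[CH3:1][OH:7].CCC[N:4]=[C:9](C)C>>[CH2:1]=[O:7].CCC[NH:4][CH:9](C)C`: H1-C9 and H7-N4 form, H1-C1 and O7-H7 break. As drawn, from left to right, this step is an uncatalysed transfer of two hydrogens from an alcohol to an imine.

The alcohol is methanol, `[CH3:1][OH:7]`. C1 is its one carbon and bears three hydrogens, H1 among them; O7 bears H7. Of those three carbon-bound hydrogens, H1 is the one that reacts, and the other two stay on C1 in the drawing. The imine is `CCC[N:4]=[C:9](C)C`, the imine of acetone and propylamine. N4 carries the propyl group and a double bond to C9, and it bears no hydrogen. C9 carries two methyl groups and the other end of that double bond, and it bears no hydrogen either.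

So both hydrogens come from methanol, one off carbon and one off oxygen, and both end up on the imine. H1 is bonded to C1 on the left of the arrow and to C9 on the right. H7 is bonded to O7 on the left and to N4 on the right. The hydrogen from carbon goes to carbon, then, and the hydrogen from oxygen goes to nitrogen.

C1-O7 rises to a double bond. C9-N4 drops to a single bond. The propyl chain and the two methyl groups on C9 are bystanders in the drawing, and every species is drawn neutral.

Two molecules go in and two come out: formaldehyde, `[CH2:1]=[O:7]`, and the secondary amine `CCC[NH:4][CH:9](C)C`. N4 now bears a hydrogen, and C9, now bearing the former H1, has become an isopropyl group on that nitrogen. Its two methyl groups are identical, so the amine has no stereocentre.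

Counted from the separated molecules; in this class two molecules meet at the saddle point; all at B3LYP-D3(BJ)/def2-SVP in the gas phase, the geometries and harmonic frequencies too. Vibrations keep half a quantum each even at absolute zero: the zero-point energy; its change on the way to the saddle point goes into the barrier. In electronic energy 17.8 kcal/mol, with zero-point energy 17.3 kcal/mol: this reaction's correction comes to -0.5 kcal/mol. Over 76 counted reactions of the class: a median of -1.3 kcal/mol, -2.0 kcal/mol to -0.7 kcal/mol for four in five. Taking 1.3 kcal/mol off the electronic barrier of each of these reactions gave the one with zero-point energy to within 0.7 kcal/mol in at least four cases in five: the margin to keep. Here: 17.8 kcal/mol less 1.3 kcal/mol leaves 16.5 kcal/mol, against 17.3 kcal/mol computed: 0.8 kcal/mol apart, outside the margin. With the geometries unchanged, a better level, ωB97M-V/def2-TZVP, gives this step an electronic barrier of 28.6 kcal/mol.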